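Let us start from what is drawn. In `[H]/[N:5]=[CH:1]\[CH2:9][CH2:3][OH:6]` an imine nitrogen N5 is joined through C1 and the methylene C9 to C3, and C3 bears the hydroxyl oxygen O6 with its hydrogen H6. In the other member, `[H]/[N:5]=[CH:1]\[CH2:9][CH:3](O)[OH:6]`, C3 bears an additional hydroxy group in place of a hydrogen, and everything else is kept. C3 is a reacting atom. The bond C3-C9 breaks, O6-H6 breaks, N5-H6 forms, and the reacting atoms make a ring of six atoms at the transition state. The products are `C=O` or `O=CO`, each beside `C=CN`.

What would one say from the structures alone? The forecaster reasoned that C3 would be partway to a carbonyl carbon at the transition state, with some positive character. It thought the hydroxy group on C3 could feed lone-pair density into the forming carbonyl. The forecaster argued that the extra oxygen should also weaken the bond from C3 to C9 and make H6 more acidic. It expected the hydroxy member to have the lower barrier, and it expected only part of the product's stabilisation to be felt.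

For the energies we fix a convention: unless something else is named, an energy here is an electronic energy at ωB97M-V/def2-TZVP on geometries from B3LYP-D3(BJ)/def2-SVP in the gas phase, and a barrier is counted from the minimum at the reactant end of the path. On the order of the two members, the blind forecast that the hydroxy member would have the lower barrier holds: the barrier in electronic energy above the minimum at the reactant end of the path at ωB97M-V/def2-TZVP//B3LYP-D3(BJ)/def2-SVP in the gas phase for the hydrogen member, 42.8 kcal/mol, is higher than that for the hydroxy member, 36.3 kcal/mol. As for the size of the difference, the blind forecast of 4.0 kcal/mol for the gap by which the hydroxy member would lie below the other, both barriers taken in electronic energy above the minimum at the reactant end of the path at ωB97M-V/def2-TZVP//B3LYP-D3(BJ)/def2-SVP in the gas phase, came out 2.5 kcal/mol too small. From one member to the other, the barrier in electronic energy above the minimum at the reactant end of the path at ωB97M-V/def2-TZVP//B3LYP-D3(BJ)/def2-SVP in the gas phase of the hydroxy member lies 6.5 kcal/mol below that of the hydrogen member.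

Now we look at each transition state, and for that the bond orders are of Wiberg's kind, in the IAO basis and the charges are IAO charges, at B3LYP-D3(BJ)/def2-SVP. The changed group sits on C3, and we ask about that atom at once: the charge on C3 at the transition state of the hydrogen member, 0.04 e, is more negative than that at the transition state of the hydroxy member, 0.34 e. Its neighbour across the breaking bond is C9, where the charge on C9 at the transition state of the hydroxy member, -0.35 e, is more negative than that at the transition state of the hydrogen member, -0.32 e. For the remaining ring atoms, the two members are about the same in the charge on H6, the charge on O6, the charge on N5 and the synchronicity, all at the transition state.

Next, the bonds. In the hydrogen member, O6-H6 and C3-C9 are about equally far along at the transition state of the hydrogen member, and O6-H6 and N5-H6 are about equally far along at the transition state of the hydrogen member. For the proton transfer in the other one, at the transition state of the hydroxy member, O6-H6 and N5-H6 are about equally far along. Over the three bonds, the mean share of their change in bond order that the three forming and breaking bonds have made at the transition state of the hydroxy member, 46%, is smaller than that at the transition state of the hydrogen member, 54%, and the transition state is central in both members.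

Finally, where each step ends: the reaction energy in electronic energy between the minima at the two ends of the path at ωB97M-V/def2-TZVP//B3LYP-D3(BJ)/def2-SVP in the gas phase for the hydrogen member, 15.7 kcal/mol, is higher than that for the hydroxy member, -6.5 kcal/mol.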